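`C1COC([C:2](C2OCCO2)=[O+:6][O-:1])O1.[OH2:8]>>C1COC([C:2](C2OCCO2)([O:6][OH:1])[OH:8])O1`

`N#Cc1ccc([C:2](c2ccc(C#N)cc2)=[O+:6][O-:1])cc1.[OH2:8]>>N#Cc1ccc([C:2](c2ccc(C#N)cc2)([O:6][OH:1])[OH:8])cc1`

One class holds both reactions shown: taken from left to right as drawn, either one is an addition of the O-H bond of a single water or alcohol molecule across a carbonyl oxide, computed in the gas phase.

The one change between the two drawings is the pair of groups on C2: the 1,3-dioxolan-2-yl member carries two 1,3-dioxolan-2-yl groups there, the 4-cyanophenyl member two 4-cyanophenyl groups. On the left-hand side of each reaction stand two molecules, the carbonyl oxide and water. In the carbonyl oxide, C2 is double-bonded to O6 and O6 is bonded to O1; O6 carries the positive formal charge and O1 the negative one. The water brings O8 and H8. On the right-hand side stands one neutral molecule, in which C2 bears its two groups, O6 and O8, all by single bonds. In both reactions C2-O8 forms, O1-H8 forms, O8-H8 breaks, and C2-O6 drops to a single bond. The formal charges on O6 and O1 are gone.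

On both sides of the arrow, each group is attached directly to C2, an atom whose bonds change. The 1,3-dioxolan-2-yl group is a five-membered ring, attached through the ring carbon between its two oxygens, which puts those oxygens two bonds from C2. The 4-cyanophenyl group is a six-membered carbon ring attached through one ring carbon, and its cyano group stands on the ring carbon opposite that one.

The four reaction energies are computed at B3LYP-D3(BJ)/def2-SVP for the gas phase; which member has the lower, that is the more negative, reaction energy is said only for differences above 1.0 kcal/mol; a reaction energy is, for both members, the difference between the separate, relaxed molecules of the two sides, left-hand side subtracted from right-hand side; reactants and products keep the structures optimised at B3LYP-D3(BJ)/def2-SVP, where their harmonic frequencies are computed as well; each free energy is that of ideal gases at 1 atm and 298.15 K; both reactions join two molecules into one; the entropy lost with the free motion of two molecules enters only the free energy, with a plus sign.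

For the reaction energy in electronic energy the calculation returns -56.8 kcal/mol for the 1,3-dioxolan-2-yl member and -42.7 kcal/mol for the 4-cyanophenyl member; the two differ by 14.1 kcal/mol, with the 1,3-dioxolan-2-yl member the lower.

The reaction energies in free energy are -40.9 kcal/mol (the 1,3-dioxolan-2-yl member) and -29.4 kcal/mol (the 4-cyanophenyl member); the difference comes to 11.5 kcal/mol, and the lower value belongs to the 1,3-dioxolan-2-yl member.

Run the 4-cyanophenyl member's reaction forwards and the 1,3-dioxolan-2-yl member's backwards, on paper: the energy of that exchange is the 4-cyanophenyl member's reaction energy less the 1,3-dioxolan-2-yl member's.

As the kind of energy changes, the 1,3-dioxolan-2-yl member's reaction energy shifts by +15.9 kcal/mol, the 4-cyanophenyl member's by +13.3 kcal/mol; the difference between the two changes by 2.6 kcal/mol, from +14.1 kcal/mol to +11.5 kcal/mol.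

The count for this class covers 132 pairs built from 95 reactions: the median shift of a reaction energy is 15.4 kcal/mol in size, the median change of a difference 0.7 kcal/mol; eight in ten differences change by 1.6 kcal/mol or less; 87 pairs can be ranked in electronic energy, and in free energy the ranking is unchanged in 79, reversed in 1 and lost, as too close, in 7; this pair is part of that count.

If the pair is a new one of this class, no correction is applied: the difference in electronic energy is taken over in free energy, and eight times out of ten that misses by 1.6 kcal/mol or less; of the 87 ranked pairs the ranking survives in 79; single reaction energies are shifted at least twice as much, 15.4 kcal/mol against 0.7 kcal/mol in the median; what is measured is the change of the kind of energy, not the error of the harmonic treatment.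

This pair's own difference changes by 2.6 kcal/mol between the two settings, outside the rule's 1.6 kcal/mol; in electronic energy as in free energy, the lower reaction energy belongs to the 1,3-dioxolan-2-yl member.

How often such an estimate holds was counted on some computed cases of the class; for further cases it may hold less often.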